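`[Pd+:3]<-1([C@H:6]([CH2:1]c2ccc(o2)C(NC(NNC(=O)c2sccc2)=S)=O)C(OC)=O)<-[P:5](CCC[P:4]1(c1ccccc1)c1ccccc1)(c1ccccc1)c1ccccc1`

The organic partner is a substituted furan. One carbon of the ring carries C1, a methylene group whose hydrogens include H1, and C1 is bonded to C6, which bears a methyl ester and one hydrogen and sits on Pd3 as a metal alkyl. C6 is drawn with a defined configuration. The opposite side of the furan carries an amide carbonyl, and from there the chain runs through a thiocarbonyl and a pair of bonded nitrogens to a second carbonyl and a thiophene ring. That arm has no bond to the metal.

The step, from start to end, is this: `[Pd+:3]<-1([C@H:6]([CH2:1]c2ccc(o2)C(NC(NNC(=O)c2sccc2)=S)=O)C(OC)=O)<-[P:5](CCC[P:4]1(c1ccccc1)c1ccccc1)(c1ccccc1)c1ccccc1>>[PdH+:3]<-1<-2(<-[CH:6](=[CH:1]1c1oc(cc1)C(=O)NC(=S)NNC(=O)c1cccs1)C(OC)=O)<-[P:5](CCC[P:4]2(c1ccccc1)c1ccccc1)(c1ccccc1)c1ccccc1`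

What happens here is a beta-hydride elimination at cationic palladium. Two phosphorus atoms, P4 and P5, each with a pair of phenyl groups, sit on Pd3 beside C6. The ligands on Pd3 at the start include bis(diphenylphosphino)propane. OrbMol v2 (a neural network potential) produced the geometries and energies. Which atoms take part in the change? As drawn, Pd3-H1 forms, and C1-H1 breaks; C1 joins Pd3 as part of the bound alkene. The furan stays on C1 and the ester on C6 throughout.

The drawing leaves several matters open. Is H1 free of the metal before the step begins? The drawing omits it, but at the start H1 and C1 are already held by Pd3, an agostic contact. What lies opposite the changing atoms on Pd3, and does the complex reorganise around the metal? On Pd3, C6 lies opposite P4 at the start and the former H1 opposite P5 at the end; rearranged forms were left out. Which way round do the furan and the ester end up on the alkene? The bound alkene ends with its two groups on opposite sides of the double bond. Does the cation travel alone? The whole holds one positive charge in all, with no counterion.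

The shape can now be read point by point, beginning with the hydrogen in transit. C1-H1 is 1.18 Å in the starting form and 1.72 Å at the top of the barrier. Pd3-H1 is 1.59 Å at the top of the barrier and 1.57 Å in the final form. The carbon that gives up H1 stays on the metal throughout. Pd3-C1 is 2.34 Å in the starting form and 2.26 Å at the top of the barrier. The carbon frame comes next. Pd3-C6 goes from 2.05 Å in the starting form to 2.16 Å at the top of the barrier and to 2.27 Å in the final form. C6-C1 comes to 1.41 Å at the top of the barrier, against 1.50 Å in the starting form and 1.37 Å in the final form. The phosphorus atoms answer in turn. Pd3-P5 goes from 2.26 Å through 2.34 Å at the top of the barrier to 2.37 Å, while Pd3-P4 moves from 2.34 Å through 2.28 Å at the top of the barrier to 2.24 Å.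

The energies come last. OrbMol v2 imitates ωB97M-V/def2-TZVPD, and a small network taught at that level on similar steps corrected the electronic energies. Electronic energies include no zero-point energy, while a hydrogen moves in this step. Barriers count from the starting minimum, as gas-phase electronic energy, save where noted. The forward step has to cross a 7.0 kcal/mol barrier in electronic energy. The path began from a single starting conformer. Counted from the start, the final form is 4.6 kcal/mol higher in electronic energy. The step also carries a free energy barrier of 6.2 kcal/mol at 298 K and one atmosphere (Grimme's treatment of low modes). The thermal terms stem from the potential without the correction. The free energy of the step at 298 K comes to 4.0 kcal/mol. In one direction, forward or back, the barrier lies near the method's error.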